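`O=C[C:2]1=[C:9](c2ccccc2)[CH2:1][O:4][C:7](=O)[CH2:6]1`

How far does the group on C2 move the barrier when these unsaturated lactones lose carbon dioxide?

Let us begin with the drawing. Each reactant is a six-membered lactone ring with one carbon-carbon double bond in it. Here is the formyl member with its reacting atoms labelled: `O=C[C:2]1=[C:9](c2ccccc2)[CH2:1][O:4][C:7](=O)[CH2:6]1`. C7 is the carbonyl carbon of the lactone, and it is bonded to the ring oxygen O4 and to the methylene carbon C6. O4 is bonded in turn to a second methylene carbon, C1. The double bond runs between C2 and C9. C9 carries a phenyl group in all four members and sits next to C1. C2 sits next to C6 and carries the group that varies. That places the varied group directly on a reacting atom, one bond away from the methylene carbon that gives up C7.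

Now see what leaves and what stays: `O=C[C:2]1=[C:9](c2ccccc2)[CH2:1][O:4][C:7](=O)[CH2:6]1>>O=C[C:2]([C:9](c1ccccc1)=[CH2:1])=[CH2:6].O=[C:7]=[O:4]`. Two bonds break, C6-C7 and C1-O4, and carbon dioxide departs. As drawn, C6-C2 rises to a double bond, C9-C1 rises to a double bond, O4-C7 rises to a double bond, and C2-C9 drops to a single bond. What remains is a diene with the phenyl group on C9 and the varied group on C2. The same bonds change in all four members.

The chloro member is `O=[C:7]1[CH2:6][C:2](Cl)=[C:9](c2ccccc2)[CH2:1][O:4]1`, the methoxycarbonyl member is `COC(=O)[C:2]1=[C:9](c2ccccc2)[CH2:1][O:4][C:7](=O)[CH2:6]1` and the oxazol-2-yl member is `O=[C:7]1[CH2:6][C:2](c2ncco2)=[C:9](c2ccccc2)[CH2:1][O:4]1`. Sort them by the atom attached to C2 and you get three kinds: the formyl member and the methoxycarbonyl member put a carbonyl carbon there, the oxazol-2-yl member puts a ring carbon lying between nitrogen and oxygen, and the chloro member puts a halogen there.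

Someone who looks only at these drawings can try a ranking, and a forecaster did. The forecaster reasoned that the formyl group would be the best conjugating acceptor of the four and would leave the lowest barrier. The forecaster thought that the methoxycarbonyl group would conjugate the same way but more weakly and would come second. Its ester oxygen was thought to blunt the acceptor strength of the carbonyl. The forecaster judged that the oxazol-2-yl ring would support a forming double bond less well than a carbonyl and would come third. The forecaster argued that the chloro group would give the forming diene the least new delocalization and would leave the highest barrier.

Now for energies. One convention covers them: barriers are counted from the reactant at its lowest located minimum; unless something else is named they are given in electronic energy, in the gas phase, at ωB97M-V/def2-TZVP//B3LYP-D3(BJ)/def2-SVP. On the ranking of the four barriers, the blind forecast that the barriers would rise in the order the formyl member, the methoxycarbonyl member, the oxazol-2-yl member and the chloro member does not hold: in rising order of the barrier in electronic energy above the reactant at its lowest located minimum at ωB97M-V/def2-TZVP//B3LYP-D3(BJ)/def2-SVP in the gas phase: the chloro member, 45.6 kcal/mol; the oxazol-2-yl member, 48.6 kcal/mol, and the methoxycarbonyl member, 49.4 kcal/mol, about the same; the formyl member, 51.8 kcal/mol. The calculation finds a range of 6.2 kcal/mol between the lowest and the highest value of the barrier in electronic energy above the reactant at its lowest located minimum at ωB97M-V/def2-TZVP//B3LYP-D3(BJ)/def2-SVP in the gas phase in the series. Beside it stands a range of 5.7 kcal/mol between the lowest and the highest value of the barrier in electronic energy above the reactant at its lowest located minimum at B3LYP-D3(BJ)/def2-SVP in the gas phase in the series.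

With the barriers in place, ask about one other quantity at a time. Start with the reaction energy, the gap between the lactone and the separated diene and carbon dioxide. In rising order of the reaction energy in electronic energy between the separate, relaxed molecules of the two sides at ωB97M-V/def2-TZVP//B3LYP-D3(BJ)/def2-SVP in the gas phase: the chloro member, 2.2 kcal/mol, and the methoxycarbonyl member, 2.2 kcal/mol, and the oxazol-2-yl member, 2.9 kcal/mol, about the same; the formyl member, 4.6 kcal/mol.

Next comes the saddle point itself, and the carbon-oxygen bond that breaks is the one to measure. In rising order of the length of C1-O4 at the transition state: the methoxycarbonyl member, 2.17 Å, and the formyl member, 2.19 Å, and the chloro member, 2.20 Å, about the same; the oxazol-2-yl member, 2.24 Å. The carbon-carbon bond that breaks shows C6-C7 measuring 1.79 Å at the transition state of the formyl member and C6-C7 measuring 1.77 Å at the transition state of the chloro member. Completing the set are C6-C7 measuring 1.79 Å at the transition state of the methoxycarbonyl member and C6-C7 measuring 1.74 Å at the transition state of the oxazol-2-yl member.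

Bond orders give another way to follow the same two bonds, and by bond order is meant the Wiberg bond order in the IAO basis, at B3LYP-D3(BJ)/def2-SVP. Take the formyl member: C6-C7 has covered 39% of the way to its product bond order at the transition state of the formyl member, and C1-O4 has covered 70% of the way to its product bond order. Turning to the chloro member, C6-C7 has covered 36% of the way to its product bond order at the transition state of the chloro member, and C1-O4 has covered 72% of the way to its product bond order. At the transition state of the methoxycarbonyl member, C1-O4 is further along than C6-C7, and on average the two breaking bonds stand at 54% of their change in bond order at the transition state of the methoxycarbonyl member. For the oxazol-2-yl ring, C6-C7 has covered 34% of the way to its product bond order at the transition state of the oxazol-2-yl member, and C1-O4 has covered 74% of the way to its product bond order.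

One number can describe how evenly the two bonds change, and that number is the synchronicity. The calculation has a synchronicity of 0.72 at the transition state of the formyl member, a synchronicity of 0.67 at the transition state of the chloro member and a synchronicity of 0.72 at the transition state of the methoxycarbonyl member. Beside these stands a synchronicity of 0.63 at the transition state of the oxazol-2-yl member. As for the place of the saddle point along the path, the transition state is central in all four members.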